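The reactant end of the path has two molecules, a terminal alkyne and a sulfenic acid, and the step is drawn as `CC(C)(C1CC1)[C:6]#[CH:7].C[S:2][OH:1]>>CC(C)(C1CC1)/[CH:6]=[CH:7]/[S@@:2](C)=[O:1]`. In the alkyne, C6 and C7 share the triple bond. C7 is the terminal carbon and carries one hydrogen. C6 is bonded to a quaternary carbon. That carbon bears two methyl groups and a cyclopropyl ring of three carbons. In the sulfenic acid, S2 carries a methyl group and O1, and O1 carries H1, the one hydrogen that moves in this step.

The step drawn here, read from left to right, is a syn addition of a sulfenic acid to an alkyne over five centres, giving the vinyl sulfoxide.

Reading the two sides of the drawing against each other, three bonds are at stake. C6-H1 forms, C7-S2 forms and O1-H1 breaks. H1 thus leaves O1 and is bonded on the right to C6, the inner carbon of the alkyne, and S2 is bonded there to C7, the terminal one. O1 stays bonded to S2 on both sides of the drawing, and the methyl group on S2 and the group on C6 are drawn unchanged.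

Two conventions apply to all that comes. Unless something else is named, an energy here is an electronic energy at B3LYP-D3(BJ)/def2-SVP in the gas phase and a barrier is counted from the complex of the two partners. The charges are IAO charges and the bond orders are of Wiberg's kind, in the IAO basis. Watch H1, with its distances to C6 and O1, and S2, with its distance to C7: at 24% of the stretch of the path in which the bonds change, the electronic energy at B3LYP-D3(BJ)/def2-SVP in the gas phase is 13.9 kcal/mol above the complex of the two partners, with C6-H1 at 1.78 Å (bond order 0.11), C7-S2 at 2.58 Å (0.16), O1-H1 at 1.01 Å (0.74).

How high does the climb go? The optimised transition state carries a barrier of 19.1 kcal/mol at B3LYP-D3(BJ)/def2-SVP in the gas phase, in electronic energy, above the complex of the two partners. Beside it stands a barrier of 22.3 kcal/mol at ωB97M-V/def2-TZVP//B3LYP-D3(BJ)/def2-SVP in the gas phase, in electronic energy, above the complex of the two partners.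

Where on the path does that transition state lie? In the calculation, 45% of the stretch of the path in which the bonds change lies before the transition state. Judged by how far the bond changes have come at the transition state, 41% on average (under 40% early, over 60% late), the transition state is central; the per cent of the stretch says where it lies on the way, which is another measure.

H1 belongs to two of the three bonds at stake. Do O1-H1 and C6-H1 change together or one after the other? Along the path O1-H1 and C6-H1 change together. At the transition state, O1-H1 and C6-H1 are about equally far along. The path has a single stage.

What of C7-S2, the bond that carries no hydrogen? In the calculation, C7-S2 is half changed at 47% of the stretch of the path in which the bonds change.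

Turn now to C6-H1, C7-S2 and O1-H1: at 76% of the stretch of the path in which the bonds change, the electronic energy at B3LYP-D3(BJ)/def2-SVP in the gas phase is 0.8 kcal/mol above the complex of the two partners, with C6-H1 at 1.11 Å (bond order 0.82), C7-S2 at 2.05 Å (0.74), O1-H1 at 1.73 Å (0.09). At 76% of that stretch the path is not yet at its end: the energy there lies 15.8 kcal/mol above the minimum at the product end of the path. The calculation gives a -15.0 kcal/mol reaction energy at B3LYP-D3(BJ)/def2-SVP in the gas phase, in electronic energy, between the minima at the two ends of the path. A basis as small as def2-SVP describes oxidised sulfur poorly. B3LYP-D3(BJ)/def2-SVP puts this step's reaction energy too high: on the same geometries ωB97M-V/def2-TZVP gives -23.2 kcal/mol.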